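`CC[C:9]#[N+:3][CH2-:6].FC(F)[C:2](C1CC1)=[O:1]>>CC[C:9]1=[N:3][CH2:6][O:1][C@@:2]1(C(F)F)C1CC1`

`[CH:9]#[N+:3][CH2-:6].FC(F)[C:2](C1CC1)=[O:1]>>FC(F)[C@@:2]1(C2CC2)[CH:9]=[N:3][CH2:6][O:1]1`

The pair shown is made of two reactions of a single class: from left to right as drawn, a 1,3-dipolar cycloaddition of a nitrile ylide to a carbonyl group each time.

The single change between the two structures is the group on C9: an ethyl group in the ethyl member, a hydrogen atom in the hydrogen member. The left-hand side of each reaction holds two molecules, the nitrile ylide and the carbonyl compound. In the ylide, C9 carries a triple bond to N3, which bears the positive formal charge, and N3 is joined to the methylene end C6, which bears the negative one. In the carbonyl compound, O1 is double-bonded to C2. The right-hand side of each reaction holds one uncharged molecule with a five-membered ring, made up of C9, N3, C6, O1 and C2. Two bonds stand there that the left-hand side lacks: C9-C2 and C6-O1 form. C2-O1 drops to a single bond, and the triple bond of the ylide appears as a ring double bond. On both sides the varied group stands directly on C9, an atom whose bonds change: on the left at the carbon end of the triple bond, on the right on the ring carbon that links N3 and C2.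

What is compared throughout is the electronic reaction energy at B3LYP-D3(BJ)/def2-SVP; lower means further towards the negative; at 1.0 kcal/mol or less apart, two reaction energies are too close to call; reactants and products keep their gas-phase structures, and the solvent model is applied to these in a single-point calculation; either member's reaction energy is a difference between the separate, relaxed molecules of the two sides: right-hand side less left-hand side.

For the reaction energy in the gas phase the calculation returns -57.7 kcal/mol for the ethyl member and -55.2 kcal/mol for the hydrogen member; the two differ by 2.5 kcal/mol, with the ethyl member the lower.

The ethyl member has a reaction energy of -55.6 kcal/mol in a conductor-like polarizable continuum model of acetonitrile, the hydrogen member one of -53.1 kcal/mol; the ethyl member's reaction energy is the lower of the two, by 2.5 kcal/mol.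

The difference, the hydrogen member's reaction energy less the ethyl member's, is what a formal exchange would cost or give: the hydrogen member's reaction forwards together with the ethyl member's backwards.

As the medium changes, the ethyl member's reaction energy shifts by +2.1 kcal/mol, the hydrogen member's by +2.1 kcal/mol; the difference is +2.5 kcal/mol both times: unchanged to the tenth.

For this class the count runs over 35 pairs, which draw on 33 reactions: a pair's difference changes by a median of 0.3 kcal/mol, against 2.2 kcal/mol for a reaction energy alone, both as sizes; in eight pairs out of ten the change is 0.6 kcal/mol or less; 25 pairs can be ranked in the gas phase, and in the conductor-like model of acetonitrile the ranking is unchanged in 23, reversed in none and lost, as too close, in 2; this pair is part of that count.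

For a pair of the class that was not counted, the difference in the conductor-like model of acetonitrile can be put equal to the one in the gas phase, a rule that is off by 0.6 kcal/mol or less eight times out of ten; of the 25 ranked pairs the ranking survives in 23; for a single reaction energy the median shift is 2.2 kcal/mol, two times the difference's 0.3 kcal/mol or more; the accuracy of the continuum model is not what these counts test.

The rule holds exactly here: the difference is the same to the tenth at both settings; the ethyl member stays the lower member, in the gas phase and in the conductor-like model of acetonitrile.

How often such an estimate holds was counted on some computed cases of the class; for further cases it may hold less often.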